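`CN(C)C(=O)C[C:8](C)([CH3:7])[N+:5](=[O:1])[O-:9]`

C8 carries the nitro group through N5, two methyl groups, one of them C7, and a methylene that leads to the carbonyl carbon of a dimethylamide group: `CN(C)C(=O)C[C:8](C)([CH3:7])[N+:5](=[O:1])[O-:9]>>CN(C)C(=O)C[C:8](C)=[CH2:7].[N:5](=[O:1])[OH:9]`. As drawn, from left to right, this step is a five-centre loss of nitrous acid from a nitroalkane. The left side is one molecule, the nitroalkane `CN(C)C(=O)C[C:8](C)([CH3:7])[N+:5](=[O:1])[O-:9]`, in which N5 bears a formal positive charge, O9 bears a formal negative charge, and O1 is double-bonded to N5. C8 carries no hydrogen, and O9 has N5 as its sole bonded partner. H7 is one of the three hydrogens on the methyl carbon C7. The chain H7, C7, C8, N5, O9 links the two atoms that become bonded. The right side is two molecules: the unsaturated amide `[CH2:7]=[C:8](C)CC(=O)N(C)C`, with C7 as its terminal methylene carrying two hydrogens, and nitrous acid, `[O:1]=[N:5][OH:9]`. One bond is new on the product side, H7-O9. Two bonds are gone, H7-C7 and C8-N5. H7 passes from C7 to O9. C7-C8 rises to a double bond. The formal charges on N5 and O9 are gone. All energies are electronic energies in the gas phase; reaction energies are differences between the separate, relaxed molecules of the two sides; both levels are run on one set of geometries, from B3LYP-D3(BJ)/def2-SVP. At B3LYP/def2-SVP this step's reaction energy is 23.6 kcal/mol; at B3LYP-D3(BJ)/def2-SVP it is 29.6 kcal/mol; that is a shift of +6.0 kcal/mol. Within the class, over 94 counted steps, the median shift is +5.4 kcal/mol and eight of ten fall between +4.0 kcal/mol and +7.0 kcal/mol; this step, not one of those counted, lies inside that span. On a further step of the class, add 5.4 kcal/mol to the value at B3LYP/def2-SVP, and the result estimates that step's reaction energy at B3LYP-D3(BJ)/def2-SVP; 1.6 kcal/mol is the margin, as far as that span reaches from the median; what the margin covers is the shift's spread among the counted steps, not the error of either level. On this step: 23.6 kcal/mol plus 5.4 kcal/mol gives 29.0 kcal/mol, against 29.6 kcal/mol at B3LYP-D3(BJ)/def2-SVP; the difference, 0.6 kcal/mol, is inside the margin; without the median shift the two values lie 6.0 kcal/mol apart.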